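`CC(N)C[C:8](=O)[C:6](C)=[O:2]`

Two bonds carry this step: C8-O2 forms, and C8-C6 breaks. Before any energy is quoted, a doubter asks what the structures themselves say.

The reactant `CC(N)C[C:8](=O)[C:6](C)=[O:2]` holds two neighbouring carbonyl groups. C6 bears a methyl group and the doubly bonded oxygen O2; C8 bears its own carbonyl oxygen and the chain that includes the carbon with the amino group. In the product `CC(N)C[C:8](=O)/[O+:2]=[C-:6]/C` the acyl carbon C8 sits on O2, which is drawn with a positive formal charge, and C6 is drawn with a negative one. The acyl group has therefore moved from carbon to the adjacent oxygen. At the saddle point the reacting atoms C8, C6 and O2 form a ring of three atoms. The whole change reads `CC(N)C[C:8](=O)[C:6](C)=[O:2]>>CC(N)C[C:8](=O)/[O+:2]=[C-:6]/C`.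

What has to be settled before a height can be named? The convention, and it is this: what follows is electronic energy at B3LYP-D3(BJ)/def2-SVP in the gas phase wherever nothing else is named, with each barrier counted from the minimum at the reactant end of the path. The saddle point and the minima on both sides were optimised at B3LYP-D3(BJ)/def2-SVP; every other level enters as a single point on those geometries.

Now the questions. How much does the barrier move when the level changes? Which way does each change go? And where does the number stand at each level in the end?

The shifts are taken in turn, beginning with the level whose name stands closest to the geometry's own. The calculation finds that, in electronic energy in the gas phase, the change from B3LYP-D3(BJ)/def2-SVP to B3LYP/def2-SVP//B3LYP-D3(BJ)/def2-SVP moves the barrier, counted from the minimum at the reactant end of the path, by 0.3 kcal/mol, which counts as about the same. What happens when both the name before the slash and the one behind it change? Here the calculation finds that, in electronic energy in the gas phase, the change from B3LYP-D3(BJ)/def2-SVP to M06-2X/def2-TZVP//B3LYP-D3(BJ)/def2-SVP lowers the barrier, counted from the minimum at the reactant end of the path, by 1.6 kcal/mol. One level remains to be asked about, and for it the calculation finds that, in electronic energy in the gas phase, the change from B3LYP-D3(BJ)/def2-SVP to ωB97M-V/def2-TZVP//B3LYP-D3(BJ)/def2-SVP lowers the barrier, counted from the minimum at the reactant end of the path, by 2.5 kcal/mol.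

With the shifts known, the sceptic still wants the heights themselves, in the same order of levels. The calculation gives them as follows: on the geometries optimised at B3LYP-D3(BJ)/def2-SVP, the saddle point's and those of the minima on both sides, the barrier in electronic energy above the minimum at the reactant end of the path in the gas phase comes to 66.2 kcal/mol at B3LYP-D3(BJ)/def2-SVP, 65.8 kcal/mol at B3LYP/def2-SVP, 64.6 kcal/mol at M06-2X/def2-TZVP and 63.7 kcal/mol at ωB97M-V/def2-TZVP.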